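`CC[C:9]#[N+:6][N-:3]C.c1csc([CH:8]=[O:1])c1`

Two bonds have to be made, C9-O1 and N3-C8, in the reaction `CC[C:9]#[N+:6][N-:3]C.c1csc([CH:8]=[O:1])c1>>CC[C:9]1=[N:6][N:3](C)[C@H:8](c2cccs2)[O:1]1`. O1-C8 is drawn as a double bond on the left and drops to a single bond on the right. C9-N6 is drawn triple on the left and double on the right. The step drawn here, read from left to right, is a 1,3-dipolar cycloaddition of a nitrile imine to a carbonyl group.

The first reactant, `CC[C:9]#[N+:6][N-:3]C`, holds a chain of three atoms, C9, N6 and N3. C9 carries the ethyl group, N6 carries the formal positive charge, and N3 carries the formal negative charge and the methyl group. N6 stands between the two ends of the chain and takes part in neither of the new bonds. The second reactant, `c1csc([CH:8]=[O:1])c1`, is an aldehyde: C8 carries O1, one hydrogen and the thiophene ring, which is attached through its carbon next to sulfur. Each end of the chain meets one end of the carbonyl group: C9 is joined to O1, and N3 is joined to C8. The product, `CC[C:9]1=[N:6][N:3](C)[C@H:8](c2cccs2)[O:1]1`, holds a five-membered ring made of two carbon atoms, two nitrogen atoms and one oxygen atom. In that ring C9 carries the ethyl group and a double bond to N6, N3 carries the methyl group, and C8 carries the thiophene ring.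

Along the path, unless something else is named, an energy here is an electronic energy at B3LYP-D3(BJ)/def2-SVP in the gas phase, and a barrier is counted from the complex of the two partners. The bond orders are of Wiberg's kind, in the IAO basis. The path runs in one stage.

The bonds to look at are C9-O1 and N3-C8. 24% into the stretch of the path in which the bonds change, the electronic energy at B3LYP-D3(BJ)/def2-SVP in the gas phase stands at 6.0 kcal/mol above the complex of the two partners; C9-O1 is 2.37 Å long (bond order 0.09), N3-C8 is 2.32 Å long (0.18).

The saddle point is the next thing to locate. Where does the transition state lie? The transition state lies at 42% of the stretch of the path in which the bonds change. How high does it stand? The climb to it comes out as a barrier in electronic energy above the complex of the two partners at B3LYP-D3(BJ)/def2-SVP in the gas phase that comes to 7.9 kcal/mol. Beside it stands a barrier in electronic energy above the complex of the two partners at ωB97M-V/def2-TZVP//B3LYP-D3(BJ)/def2-SVP in the gas phase that comes to 7.5 kcal/mol. How much of the change in the new bonds has been made at that saddle point? The two forming bonds have made 26% of their change in bond order at the transition state, on average: by that measure (under 40% early, over 60% late) it is early; where it lies on the way, in per cent of the stretch, is another measure.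

Beyond the transition state, C9-O1 and N3-C8 are again the bonds to read. 51% into the stretch of the path in which the bonds change, the electronic energy at B3LYP-D3(BJ)/def2-SVP in the gas phase stands at 7.1 kcal/mol above the complex of the two partners; C9-O1 is 2.02 Å long (bond order 0.33), N3-C8 is 2.06 Å long (0.42). The point at 51% of that stretch is not the path's end: its energy stands 50.0 kcal/mol above the minimum at the product end of the path. The drawn step comes with a -42.9 kcal/mol reaction energy in electronic energy between the minima at the two ends of the path at B3LYP-D3(BJ)/def2-SVP in the gas phase. For steps much like this one the more reliable ωB97M-V/def2-TZVP puts the reaction energy about 10 kcal/mol lower than B3LYP-D3(BJ)/def2-SVP does, which would make it about -53 kcal/mol for this step.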